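The forecaster saw the structures and the bonds that change, and it saw no number of the calculation. The step as drawn is `Fc1c(F)c(F)c([N:5]=[N+:3]=[N-:6])c(F)c1F.C[C:8]1=[CH:7]C1>>C[C@@:8]12C[C@@H:7]1[N:5](c1c(F)c(F)c(F)c(F)c1F)[N:3]=[N:6]2`. As drawn, from left to right, this step is a 1,3-dipolar cycloaddition of an azide to an alkene. Partner A is `[N-:6]=[N+:3]=[N:5]c1c(F)c(F)c(F)c(F)c1F`, which bears N3, N5 and N6, and partner B is `C[C:8]1=[CH:7]C1`, which bears C7 and C8.

What can be read off the drawing? N5 carries the pentafluorophenyl ring, N3 is the central nitrogen of the chain and N6 is its free end. C7 and C8 are joined by the double bond of a three-membered ring, and C8 bears the methyl group. Two bonds form, N5-C7 and N6-C8, and they close a five-membered ring that shares C7 and C8 with the three-membered one.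

How hard should this step be? The forecaster reasoned that the pentafluorophenyl ring would drain electron density from the azide and make it a good electron acceptor. It expected the filled orbital of the alkene to do the donating. The forecaster reasoned that the small ring should give up energy as C7 and C8 turn toward tetrahedral. The forecaster concluded that the addition should run strongly downhill and that the barrier should be low.

Where along the path should the saddle point lie? The forecaster inferred that a strongly downhill step with a low barrier should have an early transition state, with both forming bonds still long. Should the two bonds be equal? The forecaster expected them to differ. The methyl group on C8 was thought to keep N6 at a distance from that carbon, and N5 should close on C7 more readily. The forecaster concluded that N5-C7 would be the shorter of the two and N6-C8 the longer.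

Each of these claims needs a number from the calculation. Before any energy can mean anything, its terms have to be fixed: here the level is M06-2X/def2-TZVP//B3LYP-D3(BJ)/def2-SVP in the gas phase, energies are told in electronic energy and a barrier is measured from the complex of the two partners, save where something else is named. What separates the two ends of the path? The calculation gives a reaction energy of -45.6 kcal/mol between the minima at the two ends of the path, in electronic energy at M06-2X/def2-TZVP//B3LYP-D3(BJ)/def2-SVP in the gas phase.

What does it cost to bring the partners into the shape of the saddle point? The electronic distortion energy of partner A at B3LYP-D3(BJ)/def2-SVP in the gas phase, 15.7 kcal/mol, is larger than that of partner B, 5.7 kcal/mol. Against that cost stands an electronic interaction energy of -13.8 kcal/mol between the two distorted partners at the transition state at B3LYP-D3(BJ)/def2-SVP in the gas phase.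

How high is the climb, and how much does the answer depend on the method? One set of structures, the saddle point and the minima on both sides as optimised at B3LYP-D3(BJ)/def2-SVP, gives a barrier in electronic energy above the complex of the two partners in the gas phase of 14.3 kcal/mol at B3LYP-D3(BJ)/def2-SVP, 13.4 kcal/mol at B3LYP/6-31G(d), 15.6 kcal/mol at B3LYP-D3(BJ)/def2-TZVP, 17.5 kcal/mol at M06-2X/6-31G(d) and 20.2 kcal/mol at M06-2X/def2-TZVP. The blind forecast of 12.0 kcal/mol for the barrier in electronic energy above the complex of the two partners at M06-2X/def2-TZVP//B3LYP-D3(BJ)/def2-SVP in the gas phase turned out 8.2 kcal/mol too low.

Where do the atoms stand at the saddle point? Along the path the bonds change in one stage. Two distances frame the first new bond: an N5-C7 distance of 1.44 Å at the product end of the path and an N5-C7 distance of 2.26 Å at the transition state. The forecast of 2.20 Å for N5-C7 turned out 0.06 Å too short, which counts as a hit. The other new bond gets the same test, with an N6-C8 distance of 1.45 Å at the product end of the path and an N6-C8 distance of 2.25 Å at the transition state. The forecast of 2.32 Å for N6-C8 turned out 0.07 Å too long, which counts as a hit.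

A distance is still only a distance, and the bonds themselves need a scale of their own: bond orders are Wiberg bond orders in the IAO basis, at B3LYP-D3(BJ)/def2-SVP. The optimised saddle point has an N5-C7 bond order of 0.23 at the transition state and an N6-C8 bond order of 0.26. The bonds already present in the partners carry an N5-N3 bond order of 1.38, a C7-C8 bond order of 1.59 and an N6-N3 bond order of 2.17. How far have the new bonds come? N5-C7 has made 23% of its change in bond order, and N6-C8 has made 25% of its change in bond order. On average the two forming bonds stand at 24% of their change in bond order. On the position of the saddle point along the path, the blind forecast that the transition state would be early holds: the transition state is early.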